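I start with what both reactions share. The ring partner is `O=c1o[cH:3][cH:2][cH:6][cH:9]1`, six atoms around, with C3 next to the ring oxygen and C9 next to the carbonyl carbon. I write the parent case out in full: `O=c1o[cH:3][cH:2][cH:6][cH:9]1.[CH:7]#[CH:1]>>O=C1O[C@H:3]2[CH:2]=[CH:6][C@@H:9]1[CH:7]=[CH:1]2`. C9-C7 forms and C3-C1 forms, in both reactions. C6-C2 rises to a double bond. C2-C3 drops to a single bond, and C9-C6 does too. C7-C1 drops from a triple to a double bond.

Now the one change. The other reaction takes `c1ccc([C:7]#[CH:1])nc1` as its alkyne partner. The group on C7 is hydrogen in one member and 2-pyridyl in the other. C7 gains a bond. The group therefore sits directly on a reacting atom.

Two questions, then. What happens to the barrier? And what happens to each new bond at the transition state?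

I fix the energies before anything else: the setting, unless another is named: electronic energy, ωB97M-V/def2-TZVP//B3LYP-D3(BJ)/def2-SVP, the gas phase; a barrier is measured from the separated molecules. The barrier comes next. In the calculation, from the hydrogen member to the 2-pyridyl member the barrier in electronic energy above the separated molecules at ωB97M-V/def2-TZVP//B3LYP-D3(BJ)/def2-SVP in the gas phase goes down by 1.8 kcal/mol, from 23.3 kcal/mol to 21.5 kcal/mol. The energies from the geometry step give a second view. There, the barrier in electronic energy above the separated molecules at B3LYP-D3(BJ)/def2-SVP in the gas phase for the 2-pyridyl member, 16.5 kcal/mol, is lower than that for the hydrogen member, 19.6 kcal/mol.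

I go to the transition states now, and I begin where the group stands, at C7. How long is C9-C7 at the saddle point? The optimised structures answer it: C9-C7 at the transition state of the 2-pyridyl member, 2.51 Å, is longer than that bond at the transition state of the hydrogen member, 2.27 Å. Then C3-C1, on the other alkyne carbon. For this bond, C3-C1 at the transition state of the 2-pyridyl member, 2.00 Å, is shorter than that bond at the transition state of the hydrogen member, 2.18 Å.

Lengths alone are one measure, and I want a second. One definition comes in here: by bond order is meant the Wiberg bond order in the IAO basis, at B3LYP-D3(BJ)/def2-SVP. How far has C9-C7 come? In the calculation, the share of its change in bond order that C9-C7 has made at the transition state of the hydrogen member, 32%, is larger than that at the transition state of the 2-pyridyl member, 22%. And C3-C1? Computed, the share of its change in bond order that C3-C1 has made at the transition state of the hydrogen member, 36%, is smaller than that at the transition state of the 2-pyridyl member, 46%.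

I stay with the 2-pyridyl member for a moment and compare its two bonds. Here, at the transition state of the 2-pyridyl member, C9-C7 is less advanced than C3-C1. Where do both saddle points stand on the path? I note it: the transition state is early in both members.

Where does the step end? I compare the two products with their starting molecules: the reaction energy in electronic energy between the separate, relaxed molecules of the two sides at ωB97M-V/def2-TZVP//B3LYP-D3(BJ)/def2-SVP in the gas phase for the hydrogen member, -39.2 kcal/mol, is higher than that for the 2-pyridyl member, -41.9 kcal/mol.

One question remains. Does the C3-C1 distance at the transition state go along with the barrier here?

In this pair the lower barrier in electronic energy above the separated molecules at ωB97M-V/def2-TZVP//B3LYP-D3(BJ)/def2-SVP in the gas phase goes with the shorter C3-C1 distance at the transition state.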